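The bonds to make and break stand in `C/[N:9]=[C:3](\C)[O:8][c:7]1cccc(C2CC2)c1>>C[N:9]([C:3](C)=[O:8])[c:7]1cccc(C2CC2)c1`: C7-N9 forms and C7-O8 breaks. As drawn, from left to right, this step is a Chapman rearrangement. The reactant is an aryl imidate. Its carbon C3 carries a methyl group, a double bond to N9 and a single bond to O8. N9 bears a methyl group and has no hydrogen. O8 joins C3 to C7, a carbon of the benzene ring. That ring holds a cyclopropyl group at the position meta to C7. C7 has no hydrogen, and its partners in the reactant are two ring carbons and O8. The product is an amide. C7 passes from O8 to N9, two atoms held on the same carbon, C3. The new bond gives N9 three carbon partners: C3, C7 and its methyl carbon. O8 ends up bonded to C3 alone. O8-C3 rises to a double bond, and C3-N9 drops to a single bond. Every structure stays as optimised in the gas phase; a solvent model changes the energy alone; each barrier stands above the reactant at its lowest located minimum; every barrier here is an electronic energy at B3LYP-D3(BJ)/def2-SVP. The barrier of this step is 41.2 kcal/mol in the gas phase, 37.9 kcal/mol in a conductor-like polarizable continuum model of acetonitrile: a change of -3.3 kcal/mol. Across the 151 steps counted in this class, this change of medium moves the barrier by -2.1 kcal/mol in the median; -3.5 kcal/mol to -1.1 kcal/mol covers eight of ten steps; this step, itself counted, lies within that span. Turning to a further step of this class, its barrier in the gas phase less 2.1 kcal/mol stands for the one in the conductor-like model of acetonitrile; the margin on that is 1.4 kcal/mol, the span's greatest distance from the median; what the margin covers is the shift's spread among the counted steps, not a model's error; with 1.4 kcal/mol of margin on 2.1 kcal/mol, eight cases of ten share the sign of the shift, while its size runs from -3.5 kcal/mol to -1.1 kcal/mol. On the present step 41.2 kcal/mol less 2.1 kcal/mol comes out at 39.1 kcal/mol; computed in the conductor-like model of acetonitrile, the barrier is 37.9 kcal/mol; the gap, 1.2 kcal/mol, lies inside the margin; had nothing been taken off, 3.3 kcal/mol would lie between the two.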